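The two reactants are `[CH:5]#[N+:7][CH2-:9]` and `CC(C)/[CH:3]=[CH:6]/[N+](=O)[O-]`. In the three-atom partner, N7 carries the formal positive charge and stands between two carbon ends: C5, a methine carbon drawn with a triple bond to N7, and C9, a methylene carbon drawn with the formal negative charge. In the alkene partner, C3 and C6 are the two carbons of the double bond; C3 bears the isopropyl group and C6 bears the nitro group, and the two groups are drawn trans across the double bond. The product `CC(C)[C@H:3]1[CH2:9][N:7]=[CH:5][C@@H:6]1[N+](=O)[O-]` is a five-membered ring containing one nitrogen atom. In it C9 is joined to C3 and C5 is joined to C6, so each carbon end of the three-atom partner has found one alkene carbon. C5-C6 forms, and C9-C3 forms. C6-C3 drops to a single bond. C5 keeps a double bond to N7 in the ring, and both C3 and C6 are drawn as stereocentres.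

The drawn structures leave several things open. Where along the path does the transition state lie? How far apart are the carbon ends at the start of the bond changes, and what has been paid in energy by then? At which point of the path is each new bond half made? Does the path pass through any intermediate? How high is the barrier?

Two conventions are needed to follow the path. For the energies, unless something else is named, an energy here is an electronic energy at B3LYP-D3(BJ)/def2-SVP in the gas phase, and a barrier is counted from the complex of the two partners. For the bonds, by bond order is meant the Wiberg bond order in the IAO basis.

As to the overall form of the path, the path runs in one stage. The place to look at the reactant end is the pair of gaps between the carbon ends and the alkene carbons: 3% into the stretch of the path in which the bonds change, the electronic energy at B3LYP-D3(BJ)/def2-SVP in the gas phase stands at 3.2 kcal/mol above the complex of the two partners; C5-C6 is 2.77 Å long (bond order 0.06), C9-C3 is 2.73 Å long (0.07).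

The next thing to locate is the top of the profile. In the calculation, the transition state comes at 33% of the stretch of the path in which the bonds change, and judged by how far the bond changes have come, the transition state is early. The climb to this saddle point comes out as a 6.5 kcal/mol barrier in electronic energy above the complex of the two partners at B3LYP-D3(BJ)/def2-SVP in the gas phase. A single-point energy on the same geometries yields a 7.8 kcal/mol barrier in electronic energy above the complex of the two partners at ωB97M-V/def2-TZVP//B3LYP-D3(BJ)/def2-SVP in the gas phase.

Beyond the saddle point the question is how the two contacts turn into bonds. For the bond at the isopropyl-bearing carbon, C9-C3 is half changed at 48% of the stretch of the path in which the bonds change. For the bond at the nitro-bearing carbon, C5-C6 is half changed at 59% of that stretch. The lengths and bond orders of the two closing contacts, and the energy that goes with them, can be inspected in the middle of the stretch: 49% into the stretch of the path in which the bonds change, the electronic energy at B3LYP-D3(BJ)/def2-SVP in the gas phase stands at 3.0 kcal/mol above the complex of the two partners; C5-C6 is 2.32 Å long (bond order 0.36), C9-C3 is 2.16 Å long (0.51).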